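`N#C[C@@H]1[NH:5][CH:9]=[N:10][CH2:7]1>>N#C[C@@H]1[NH2+:5][CH-:9][N:10]=[CH:7]1` is the first reaction and `C[NH:11][C@@H:13](C)[C:1](C)(C)[O:4]N>>C[NH:11][C:1](C)(C)[C@@H:13](C)[O:4]N` is the second reaction. I read both the way I read any scheme: what is in the molecule at the start, and what sits somewhere else at the end.

The first reaction starts from `N#C[C@@H]1[NH:5][CH:9]=[N:10][CH2:7]1`. It is a five-membered ring built from three carbons and two nitrogens. One ring carbon is a stereocentre and carries a cyano group and one hydrogen. On one side of it sits N5, a ring nitrogen with one hydrogen of its own. On the other side sits C7, a methylene carbon whose two hydrogens include H7. C9 and N10 complete the ring. C9 bears one hydrogen, is singly bonded to N5 and doubly bonded to N10, and N10 is singly bonded to C7. Counted off the drawing, the molecule has five bonds to hydrogen: one on the stereocentre, one on N5, one on C9 and two on C7. Every atom is drawn neutral.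

What changes is the place of one hydrogen. C7-H7 breaks and N5-H7 forms. H7 leaves a carbon and arrives at a nitrogen. C7 and N5 have no bond to each other; each is bonded to the stereocentre. The double bond shifts too: N10-C9 drops to a single bond, and C7-N10 rises to a double bond. The product is `N#C[C@@H]1[NH2+:5][CH-:9][N:10]=[CH:7]1`. In it N5 holds two hydrogens and a formal positive charge, C9 keeps its hydrogen and holds a formal negative charge, and C7 is left with one hydrogen and a double bond to N10. The ring, the cyano group and the stereocentre are all still there. New at the end are the two formal charges and the carbon-nitrogen double bond at C7.

Each barrier is counted from the minimum at the reactant end of the path; all stand at ωB97M-V/def2-TZVP on geometries from B3LYP-D3(BJ)/def2-SVP in the gas phase. Zero-point and thermal terms come from a frequency calculation at B3LYP-D3(BJ)/def2-SVP, at 298.15 K. The barrier of the first reaction, kind by kind, in kcal/mol: 75.0 (electronic energy), 71.4 (with zero-point energy), 71.1 (enthalpy), 71.8 (free energy, harmonic, 1 atm), 71.7 (free energy, low modes after Grimme, 1 M).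

The second reaction starts from `C[NH:11][C@@H:13](C)[C:1](C)(C)[O:4]N`, an open chain in which every bond is single. Its core is two neighbouring carbons, C13 and C1. C13 is a stereocentre with one hydrogen, one methyl group and the nitrogen N11, which bears a methyl group and one hydrogen. C1 carries two methyl groups and the oxygen O4, and O4 is bonded on to an amino group. Counted off the drawing, the molecule has sixteen bonds to hydrogen: twelve in the four methyl groups, one on N11, one on C13 and two on the terminal amino group.

Here the two heteroatom groups move along the carbon-carbon bond, each to the neighbouring carbon. C1-N11 forms and C13-O4 forms, while C1-O4 breaks and C13-N11 breaks. Two bonds form and two break, each of them between carbon and nitrogen or between carbon and oxygen. The reacting atoms C1, C13, N11 and O4 form a ring of four at the transition state. The product is `C[NH:11][C:1](C)(C)[C@@H:13](C)[O:4]N`. Now the methylamino group sits on C1, the carbon with two methyl groups, and the aminooxy group sits on C13, next to the single methyl group and the hydrogen. Every hydrogen is bonded at the end to the atom that held it at the start, and every atom is again drawn neutral. The central carbon-carbon bond and the oxygen-nitrogen bond are there on both sides of the arrow.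

For the second reaction, in kcal/mol: 74.4 in electronic energy, 70.2 with zero-point energy, 71.0 as an enthalpy, 69.0 as a free energy (harmonic, 1 atm), 69.2 as a free energy (low modes after Grimme, 1 M). From 1 atm to 1 M neither free-energy barrier moves: in each reaction one species becomes one saddle point. Apart from the standard state, the last step moves the first reaction's barrier by about -0.1 and the second's by about +0.1 kcal/mol: the low modes' treatment after Grimme.

Read off the drawings, in the first reaction a hydrogen is among the atoms whose bonds form or break, in the second reaction none is; both start from one molecule and end as one. The drawings show other contrasts as well. One molecule is a ring with a cyano group and a carbon-nitrogen double bond; the other is a saturated chain with four methyl groups and an oxygen-nitrogen bond. One ends with a pair of formal charges, the other ends neutral at every atom. One makes a single bond and gives up a single bond, the other makes two and gives up two. Alike are these points: each molecule keeps all its atoms, each has one stereocentre carbon, and in each a nitrogen takes on a new bond.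

The ring compound moves H7 from carbon to nitrogen, and among the 624 reactions from one molecule, where a hydrogen goes from carbon to nitrogen, the zero-point step has a median of -3.9 and its first and last tenth at -4.9 and -3.1 kcal/mol: the first reaction's, -3.6 kcal/mol, lies between these two tenths. In the open chain the methylamino group ends on C1 and the aminooxy group on C13, and the second reaction's zero-point step, -4.2 kcal/mol, lies below the first tenth of the 2,894 reactions from one molecule with no hydrogen among the atoms whose bonds form or break, whose changing bonds close a ring of four: median -1.9, first and last tenth -3.3 and -0.8 kcal/mol. Hydrogen shift and group swap side by side: zero-point energy shifts the second reaction's barrier by -4.2 and the first reaction's by -3.6 kcal/mol; 0.6 kcal/mol lies between the two steps, and the lower one is the second reaction's. Going by the bonds to hydrogen counted off the drawings, the first reaction has five modes above 2,500 cm-1 in the reactant and four at the saddle point; the second has sixteen and sixteen; in both the first count equals the number of bonds to hydrogen atoms. C7-H7 breaks and N5-H7 forms in the hydrogen shift, and of the two zero-point steps the modes above 2,500 cm-1 give -4.3 in the first reaction and -0.7 kcal/mol in the second, 3.6 kcal/mol apart, the lower in the first reaction; all other modes together give +0.7 in the first and -3.5 kcal/mol in the second. With a hydrogen shift on one side and a swap of nitrogen and oxygen groups on the other, the zero-point step is not the lower where a hydrogen is among the atoms whose bonds form or break: against the run of pairs of this kind, of which 79 in 100 show it. Computed for the cyano-bearing ring and the aminooxy chain, the two barriers, within 1.0 kcal/mol of each other in electronic energy, lie 2.5 kcal/mol apart in free energy (low modes after Grimme, 1 M), the first reaction's the higher.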